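The reactant `CCC(=O)[C:9]#[C:7][CH2:5][O:4][CH:8]=[CH2:2]` carries its functional groups in a line. A propanoyl group sits on C9, one end of the alkyne. The other alkyne carbon, C7, bears the methylene C5, and C5 is bound to the ether oxygen O4. On the other side of O4 stands a vinyl group, with C8 attached to the oxygen and C2 as the terminal methylene. In the product `CCC(=O)[C:9]([CH2:2][CH:8]=[O:4])=[C:7]=[CH2:5]` the ketone still stands on C9, which now also bears C2, and C8 has become the carbon of an aldehyde.

Comparison of the two drawings fixes the changes. C2-C9 forms and O4-C5 breaks. C8-O4 rises to a double bond, and so does C5-C7, which gives the allene. C2-C8 drops to a single bond, and the triple bond C7-C9 drops to a double bond. The six reacting atoms make up a ring of six atoms at the transition state.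

From these structures alone, the forecaster reasoned that the electrons move around this ring as pairs, so that no intermediate would appear and the path would run in one stage. The forecaster argued that the ether oxygen makes C2 the electron-rich end of the chain and, mistakenly, that the ketone makes C9 electrophilic, when in fact it makes the far alkyne carbon, C7, the electrophilic one. On that premise, the pairing of polarities should let C2-C9 change before O4-C5. The forecaster thought that the cleavage is helped by the carbonyl and the allene it creates, so that it would come only slightly later. The forecaster assumed partial bonds about midway at the saddle and a moderate driving force, and it concluded that the transition state would be central. For the barrier, the forecaster reasoned that the conjugated ketone and the dispersion correction should place it somewhat under the value it took for a simple aliphatic case.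

Two conventions are needed for what comes next. On energies, barriers are counted from the minimum at the reactant end of the path; unless something else is named they are given in electronic energy, in the gas phase, at B3LYP-D3(BJ)/def2-SVP. On the bonding measures, by bond order is meant the Wiberg bond order in the IAO basis, by charge the IAO charge.

The place to look on the way up is the pair of ring bonds that are made and unmade, set against the energy already spent: 25% into the stretch of the path in which the bonds change, the electronic energy at B3LYP-D3(BJ)/def2-SVP in the gas phase stands at 21.5 kcal/mol above the minimum at the reactant end of the path; C2-C9 is 2.19 Å long (bond order 0.25), O4-C5 is 1.48 Å long (0.85). Where does the top of the profile lie? In the calculation, the transition state comes at 36% of the stretch of the path in which the bonds change. The climb comes out as a barrier of 22.9 kcal/mol in electronic energy above the minimum at the reactant end of the path at B3LYP-D3(BJ)/def2-SVP in the gas phase. A single-point refinement on the same geometry yields a barrier of 26.7 kcal/mol in electronic energy above the minimum at the reactant end of the path at ωB97M-V/def2-TZVP//B3LYP-D3(BJ)/def2-SVP in the gas phase. Regarding the height, the blind forecast of 28.0 kcal/mol for the barrier in electronic energy above the minimum at the reactant end of the path at B3LYP-D3(BJ)/def2-SVP in the gas phase came out 5.1 kcal/mol too high. As to where the saddle lies, the blind forecast that the transition state would be central does not hold: judged by how far the bond changes have come, the transition state is early.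

The sequence of the two ring bonds can be read from their midpoints. Along the computed path, C2-C9 reaches half of its change at 39% of the stretch of the path in which the bonds change, whereas O4-C5 reaches half of its change at 62% of that stretch. By these midpoints, the cleavage lags further behind than the forecaster expected. The blind forecast that C2-C9 would change before O4-C5 along the path holds: along the path C2-C9 changes before O4-C5. On the form of the path as a whole, the forecast that the path would run in one stage holds: along the path the bonds change in one stage.

What remains is the product end, where the same two atom pairs and the energy are worth inspecting once again: 99% into the stretch of the path in which the bonds change, the electronic energy at B3LYP-D3(BJ)/def2-SVP in the gas phase stands at 9.1 kcal/mol below the minimum at the reactant end of the path; C2-C9 is 1.55 Å long (bond order 0.93), O4-C5 is 2.37 Å long (0.05).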